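Take the left-hand molecule as drawn, `CC(=O)N[CH:1]=[CH2:3]`. The nitrogen of an acetamide group sits directly on C1, and C3 is the methylene end of the double bond. What sits on the other molecule, `C[C:8](=[O:9])[O:7][OH:4]`? C8 bears a methyl group, the carbonyl oxygen O9 and the oxygen O7; O7 is bonded to O4, and O4 carries H4. So you have a carbon-carbon double bond on one side and a chain of two oxygens on the other.

Now write the whole step out: `CC(=O)N[CH:1]=[CH2:3].C[C:8](=[O:9])[O:7][OH:4]>>CC(=O)N[C@@H:1]1[CH2:3][O:4]1.C[C:8]([OH:9])=[O:7]`. What must change to get from the left side to the right? Follow O4. It starts bonded to O7 and H4, and it ends bonded to two carbons, so the O4-O7 bond breaks and the O4-H4 bond breaks. At the same oxygen C3-O4 forms and C1-O4 forms, and C3-C1 drops to a single bond. The product `CC(=O)N[C@@H]1CO1` holds a three-membered ring of two carbons and one oxygen, and the acetamide nitrogen stays on one of the ring carbons.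

And where does H4 go? It stays with the fragment that O4 has left, on O9, so H4-O9 forms. You can see the two oxygens on C8 trade roles: C8-O9 drops to a single bond, and O7-C8 rises to a double bond. That gives you acetic acid, `CC(=O)O`.

Count it up on the drawing: three bonds form, two break, and three others change order, all in this one step.

How high is the barrier for this step?

Each number in a solvent rests on single points at the gas-phase geometries, in electronic energy at B3LYP-D3(BJ)/def2-SVP, and is set against the gas phase; the barrier is counted from the complex of the two partners; up to 0.5 kcal/mol counts as about the same. For the step as you have just drawn it, the calculation finds a barrier of 21.1 kcal/mol in the gas phase. The conductor-like model lowers the barrier by 6.1 kcal/mol in acetonitrile and lowers it by 3.2 kcal/mol in toluene. SMD lowers the barrier by 5.8 kcal/mol in acetonitrile and lowers it by 2.8 kcal/mol in toluene. The conductor-like model and SMD lie within 0.5 kcal/mol of each other in the barrier, for each solvent. Charges are IAO charges. The named atoms are the vinyl carbons C1 and C3, the oxygens O4 and O7 of the chain, the hydrogen H4, the carbonyl carbon C8 and the carbonyl oxygen O9, and at them C3-O4, C1-O4 and H4-O9 form, O4-H4 and O4-O7 break, O7-C8 rises to a double bond, and C3-C1 and C8-O9 each drop to a single bond. At the transition state the named atoms bear 0.16 e more charge, signs aside, than at the reactant end of the path. In every 100 steps computed alike whose named atoms bear over 0.10 e more charge, signs aside, at the transition state, acetonitrile in the conductor-like model lowers the barrier in 64, raises it in 16 and leaves it about the same in 20: this step belongs to the 64 with the lower barrier; in SMD acetonitrile lowers this step's barrier.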